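`C/C=[N+:1](/N)[C:6](=[CH2:2])[CH2-:4]`

An amino group and an ethylidene group sit on the positively charged nitrogen N1. The remaining neighbour of N1 is C6, which carries the methylene carbon C2 through a double bond and the negatively charged methylene carbon C4 through a single bond. The step as drawn is `C/C=[N+:1](/N)[C:6](=[CH2:2])[CH2-:4]>>[CH2:2]=[C:6]=[CH2:4].C/C=[N:1]/N`. The class of this step gathers steps that start from one molecule, drawn from a public data set and recomputed alike, in each of which, as here, a carbon-nitrogen bond breaks and a carbon-carbon single bond becomes a double bond. In the steps of one class the same bonds change and the same ones share an atom; the members have at most 10 non-hydrogen atoms.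

What kind of molecule is the reactant? It is one neutral molecule with two formal charges of opposite sign, on N1 and on C4, and with C6 standing between them. The ethylidene carbon is doubly bonded to N1 and holds a methyl group and one hydrogen; the amino nitrogen holds two hydrogens.

Which bonds change? N1-C6 breaks. This bond is the only link between the nitrogen part and the three-carbon part, so one molecule becomes two. C4-C6 rises to a double bond.

What is new in the products? The three carbons form an allene, in which C6 bears two double bonds and C4 carries no charge. The other product is a neutral hydrazone, whose N1 holds the ethylidene and amino groups and no charge.

Both barriers are electronic energies in the gas phase, counted from the minimum at the reactant end of the path, on geometries from B3LYP-D3(BJ)/def2-SVP. This step's barrier reads 2.9 kcal/mol at B3LYP/def2-SVP and 3.4 kcal/mol at B3LYP-D3(BJ)/def2-SVP, a move by +0.5 kcal/mol. For that change the class's median is +0.2 kcal/mol over 87 steps computed alike; eight of ten lie between -0.1 kcal/mol and +0.5 kcal/mol; this step lies at the upper edge of that span. In the median the class hardly moves, by +0.2 kcal/mol: what matters is the allowance; what carries over to a next step computed alike is the barrier at B3LYP/def2-SVP plus the class's median, with an allowance of 0.3 kcal/mol, as an estimate of the barrier at B3LYP-D3(BJ)/def2-SVP: of the steps counted, eight of ten or more bear that out. If nothing is added, this step's barrier at B3LYP/def2-SVP is 0.5 kcal/mol off the one at B3LYP-D3(BJ)/def2-SVP; the sum with the median, 3.1 kcal/mol, is 0.3 kcal/mol off, within the allowance. This step is one of the 87 steps counted.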